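Start with the bonds, read off the step as drawn, `C[CH:6]([CH3:9])[S@@+:5](C)[CH-:4]c1cc(F)cc(F)c1>>C[CH:6]=[CH2:9].C[S:5][CH2:4]c1cc(F)cc(F)c1`: H9-C4 forms, H9-C9 breaks and C6-S5 breaks. As drawn, from left to right, this step is an alpha',beta elimination of a free sulfonium ylide over five centres, the ylide carbon taking the beta hydrogen, giving an alkene and a sulfide.

Now look at what sits on the reacting atoms. C4 bears the formal negative charge and the ring with its two fluorines. S5 bears the formal positive charge, a methyl group and C6. C6 carries a methyl group and C9, and C9 holds H9. In the same step, C9-C6 rises to a double bond.

So you have questions to settle. How long are these bonds at the saddle point? How far has each one come? Does H9 leave C9 and reach C4 in step, and where does C6-S5 stand beside them?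

Take the lengths. The reactant has H9-C9 measuring 1.10 Å at the reactant end of the path and C6-S5 measuring 1.90 Å. The saddle point then shows H9-C4 at 1.63 Å and H9-C9 at 1.24 Å and C6-S5 at 2.48 Å at the transition state. The sulfide ends with H9-C4 measuring 1.10 Å at the product end of the path.

To judge progress, keep in mind that the charges are IAO charges and the bond orders are of Wiberg's kind, in the IAO basis, at B3LYP-D3(BJ)/def2-SVP. H9-C4 has covered 29% of the way to its product bond order at the transition state, and H9-C9 has covered 32% of the way to its product bond order. What about the two bonds to H9? H9-C9 and H9-C4 are about equally far along at the transition state, and along the path H9-C9 and H9-C4 change together. And the bond to sulfur? C6-S5 has covered 57% of the way to its product bond order at the transition state, and at the transition state, C6-S5 is further along than H9-C9. Across the whole step, on average the three forming and breaking bonds stand at 39% of their change in bond order at the transition state.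

Where does this point lie between reactant and product? The transition state is early, and the path has a single stage.

What happens to the two formally charged atoms? C4 shows a charge of -0.58 e on C4 at the reactant end of the path and a charge of -0.41 e on C4 at the transition state. S5 shows a charge of 0.72 e on S5 at the reactant end of the path and a charge of 0.37 e on S5 at the transition state.

Now for the energy: what follows is electronic energy at PBE0-D3(BJ)/def2-SVP on geometries from B3LYP-D3(BJ)/def2-SVP in the gas phase, with each barrier counted from the minimum at the reactant end of the path, wherever nothing else is named. How high is the climb? The calculation finds a 15.3 kcal/mol barrier at PBE0-D3(BJ)/def2-SVP//B3LYP-D3(BJ)/def2-SVP in the gas phase, in electronic energy, above the minimum at the reactant end of the path. And where does the step end? The alkene and the sulfide stand at a -18.9 kcal/mol reaction energy at PBE0-D3(BJ)/def2-SVP//B3LYP-D3(BJ)/def2-SVP in the gas phase, in electronic energy, between the minima at the two ends of the path. PBE0-D3(BJ)/def2-SVP puts this step's barrier too low: on the same geometries ωB97M-V/def2-TZVP gives 23.4 kcal/mol.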